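The forecaster's first thought on seeing the structures was that the addition should run against the usual sense of an imine. To set the scene from the drawing alone: partner A is `[OH2:7]`, which bears H7 and O7, and partner B is `[CH2:8]=[N:6]C1NO1`, which bears N6 and C8. The reaction is `N1OC1[N:6]=[CH2:8].[OH2:7]>>N1OC1[N:6]([OH:7])[CH3:8]`. Partner B carries a three-membered ring of carbon, nitrogen and oxygen on N6, and C8 is a terminal methylene carbon. In the step, O7-H7 breaks. C8-H7 forms, and N6-O7 forms as well. The reacting atoms close a ring of four atoms at the saddle point.

The forecaster reasoned that the usual polarity would send the oxygen to carbon and the hydrogen to nitrogen, and that here both would have to go the other way. It reasoned that this mismatch should add to the cost of a four-membered arrangement and of a poor geometry for passing a hydrogen to carbon. The three-membered ring on N6 was thought to draw density from that nitrogen, which in the forecaster's view would not help the oxygen to attach. The barrier was therefore expected to exceed that of an ordinary hydration of an imine. On the geometry, the forecaster argued that the hydrogen should lie roughly midway between its two partners. It reasoned that a carbon-hydrogen bond in the product should be longer than an oxygen-hydrogen bond in the reactant, so the forming contact was expected to be the longer of the two at the saddle point. The forecaster reasoned that a weak nitrogen-oxygen bond and a carbon-hydrogen bond would replace a strong oxygen-hydrogen bond and a pi bond, so the transition state was expected to be late.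

Geometry is the natural place to begin the comparison. The optimised saddle point has a C8-H7 distance of 1.32 Å at the transition state, on the way to a C8-H7 distance of 1.10 Å at the product end of the path. For this forming contact, the blind forecast of 1.40 Å for C8-H7 at the transition state came out 0.08 Å too long, which counts as a hit. The bond inside partner A starts from an O7-H7 distance of 0.97 Å at the reactant end of the path and the calculation finds an O7-H7 distance of 1.38 Å at the transition state. The forecast of 1.30 Å for O7-H7 came out 0.08 Å too short, which counts as a hit. The guess that the forming contact would be the longer of the two does not hold, however: C8-H7 is shorter than O7-H7 at the saddle point. The third changing bond appears as an N6-O7 distance of 1.94 Å.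

Before any energy is quoted, a convention: the level is ωB97M-V/def2-TZVP//B3LYP-D3(BJ)/def2-SVP in the gas phase and the energies are given in electronic energy, unless something else is named; a barrier is counted from the complex of the two partners. Splitting the climb between the fragments, the electronic distortion energy of partner B at B3LYP-D3(BJ)/def2-SVP in the gas phase, 14.7 kcal/mol, is smaller than that of partner A, 45.8 kcal/mol. The computed height of the step is an 86.9 kcal/mol barrier in electronic energy above the complex of the two partners at ωB97M-V/def2-TZVP//B3LYP-D3(BJ)/def2-SVP in the gas phase. As to that height, the blind forecast of 52.0 kcal/mol for the barrier in electronic energy above the complex of the two partners at ωB97M-V/def2-TZVP//B3LYP-D3(BJ)/def2-SVP in the gas phase came out 34.9 kcal/mol too low.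

What remains is the place of the saddle point along the path. Throughout this part, charges are IAO charges and bond orders are Wiberg bond orders in the IAO basis, at B3LYP-D3(BJ)/def2-SVP. In these terms, C8-H7 stands at 53% of its change in bond order at the transition state, and O7-H7 stands at 60% of its change in bond order. For the set of bonds, on average the three forming and breaking bonds stand at 56% of their change in bond order. Regarding position, the blind forecast that the transition state would be late does not hold: the transition state is central.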